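`[BH3-:8][NH3+:3].COC(=O)c1ccc([N:2]=[CH2:1])cc1>>[BH2:8][NH2:3].COC(=O)c1ccc([NH:2][CH3:1])cc1`

`[BH3-:8][NH3+:3].N#CC[N:2]=[CH2:1]>>[BH2:8][NH2:3].N#CC[NH:2][CH3:1]`

The two reactions shown share their class: either one, taken from left to right as drawn, is a transfer of two hydrogens from an amine borane to an imine.

Same in both reactions: the amine borane stands on the left-hand side, with H3 on N3 and H8 on B8, and on the right-hand side stands the molecule of B8 and N3, each of these atoms carrying two hydrogens. Beside the amine borane on the left is an imine, whose methylene end C1 is double-bonded to N2. On the right stands the amine: N2 carries the former H3, and C1 carries the former H8 as the third hydrogen of a methyl group. Bond by bond, for both members: H3-N2 and H8-C1 are new on the right-hand side, H3-N3 and B8-H8 are gone, and C1-N2 drops to a single bond. The one thing changed is the group on N2. In the 4-(methoxycarbonyl)phenyl member it is a benzene ring bonded to N2 through a ring carbon, with the ester at the opposite ring position. In the cyanomethyl member it is a methylene carbon bonded to N2, with the cyano group on that carbon. Either group sits directly on N2, an atom whose bonds change, on both sides of the reaction; the ester and the cyano group lie further off.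

In the solvent model no structure is relaxed again: reactants and products stand as optimised in the gas phase; a reaction energy is, for both members, the difference between the separate, relaxed molecules of the two sides, left-hand side subtracted from right-hand side; two reaction energies within 1.0 kcal/mol of each other are too close to call; otherwise the more negative one is named as the lower; the four reaction energies are electronic energies, computed at B3LYP-D3(BJ)/def2-SVP.

In the gas phase the reaction energy of the 4-(methoxycarbonyl)phenyl member is -37.7 kcal/mol and that of the cyanomethyl member -35.3 kcal/mol; the 4-(methoxycarbonyl)phenyl member's reaction energy is the lower of the two, by 2.4 kcal/mol.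

In a conductor-like polarizable continuum model of toluene the 4-(methoxycarbonyl)phenyl member shows a reaction energy of -32.5 kcal/mol, the cyanomethyl member one of -29.0 kcal/mol: the 4-(methoxycarbonyl)phenyl member is lower in reaction energy by 3.5 kcal/mol.

On paper, the cyanomethyl member's reaction forwards and the 4-(methoxycarbonyl)phenyl member's backwards add up to an exchange, whose energy is the cyanomethyl member's reaction energy less the 4-(methoxycarbonyl)phenyl member's.

The shifts from the gas phase to the conductor-like model of toluene are +5.2 kcal/mol (the 4-(methoxycarbonyl)phenyl member) and +6.3 kcal/mol (the cyanomethyl member); the difference reads +2.4 kcal/mol in the gas phase and +3.5 kcal/mol in the conductor-like model of toluene and so changes by 1.1 kcal/mol.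

The count for this class covers 151 pairs built from 125 reactions: a reaction energy shifts by 6.0 kcal/mol in the median, a difference by 0.3 kcal/mol (sizes only); eight in ten differences change by 0.6 kcal/mol at most; of 95 pairs with a lower member in the gas phase, that member is still the lower in the conductor-like model of toluene in 93, the other one in none, and the call is too close in 2; this pair is part of that count.

If a further pair from the class is to be judged, estimate the difference in the conductor-like model of toluene by the one in the gas phase; eight times out of ten the two lie within 0.6 kcal/mol; the lower member stays the lower in 93 of 95 pairs that can be ranked; one reaction energy alone shifts by 6.0 kcal/mol in the median, at least double the 0.3 kcal/mol of a difference; the counts compare one setting with the other and give no verdict on the continuum model.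

For this pair the rule is off by 1.1 kcal/mol, a miss outside the 0.6 kcal/mol that covers eight pairs in ten; and the 4-(methoxycarbonyl)phenyl member keeps the lower reaction energy from the gas phase to the conductor-like model of toluene.

How often such an estimate holds was counted on some computed cases of the class; for further cases it may hold less often.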